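`CCCN(CCC)c1c2ccc[cH:2][c:7]2[c:4](-[c:9]2[c:8]([Cl:5])cc(c[cH:6]2)Cl)[n:1]c1C`

Start with the single bond C9-C4, the axle of everything you are about to follow. `CCCN(CCC)c1c2ccc[cH:2][c:7]2[c:4](-[c:9]2[c:8]([Cl:5])cc(c[cH:6]2)Cl)[n:1]c1C` The start and the end share this one drawing, and no bond is made or broken along the way. At the C4 end sits an isoquinoline: follow its nitrogen ring from C4 through N1 to a carbon with a methyl group, then to a carbon with a dipropylamino group, and around to C7, where the benzene ring is fused on. At the C9 end sits a dichlorophenyl ring, with a chlorine opposite C9. Picture that ring as a wheel on the axle and the isoquinoline as the frame. What happens here is a biaryl-type turn through the plane. Everything from here on comes from a calculation that you can walk through step by step. The origin of both geometries and energies is the neural network potential OrbMol v2. Keep your eye on H2, on the ring carbon bonded to C7, and let the propyl chains ride along at the far edge of the frame.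

Who stands at the ends of the axle? Of the four atoms beside the axis, C8 bears a chlorine, C6 bears a hydrogen, C7 belongs to a fused ring and N1 is bare. And who meets whom on the way across? Going through the plane brings C8 past N1 and C6 past C7. That leaves the drawing's open questions: how far does the wheel swing, how tight do the passing atoms get, and what does the crossing cost?

Take the shape first. The angle between the two ring planes goes from about 70° in the form it leaves to 12° at the saddle and to about 75° in the form it reaches. The dihedral angle C8-C9-C4-C7 measures 165° in the transition state. What happens to the axle itself? C9-C4 passes from 1.49 Å in the form it leaves to 1.51 Å in the transition state and to 1.49 Å in the form it reaches. At the transition state the angle C9-C4-C7 comes to 127°; it is 121° in the form it leaves and 120° in the form it reaches. How tight are the passages? Where C8 passes N1, the nearest approach is Cl5···N1 at 2.78 Å. Where C6 passes C7, the nearest approach is H6···H2 at 1.65 Å. Behind every one of these geometries stands a trained model. The potential stands in for ωB97M-V/def2-TZVPD.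

Now for the cost. Barriers count from the starting form, in gas-phase electronic energy, except where stated. The climb takes a barrier of 18.5 kcal/mol in electronic energy. The path was followed from a single initial conformer. Add the motions of the whole molecule and you arrive at 19.4 kcal/mol as the free energy of activation at 298 K (low modes treated after Grimme). Does either end of the walk win? End minus start is 0.7 kcal/mol in electronic energy, too little to call one the lower. In free energy at 298 K the end lies at 0.0 kcal/mol against the start. That completes the crossing you have just walked. A second flat form, C8 beside C7, was left out.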